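`CC(C)C[C:5]1(C)[NH:2][NH:4]1`

Question: how high is the barrier for opening this ring, and how far does that number differ from one level of theory to another?

Answer: at the saddle point the reacting atoms C5, N2 and N4 form a ring of three atoms, and the step as drawn is `CC(C)C[C:5]1(C)[NH:2][NH:4]1>>[H]/[N:4]=[NH+:2]/[C-:5](C)CC(C)C`. On the left, C5 carries a methyl group and an isobutyl group and is bonded to both nitrogens, N2 and N4 are bonded to each other, and each nitrogen bears one hydrogen. On the right, the ring is gone: C5-N4 breaks and N2-N4 rises to a double bond. The open chain has a formal plus charge on N2 and a formal minus charge on C5.

The saddle point and the minima on both sides were optimised at B3LYP-D3(BJ)/def2-SVP, in the gas phase. Every other level is a single point on those geometries. What does each change of level do to the barrier, how high is the barrier at each level, and what reaction energy belongs to each?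

Barriers are counted from the minimum at the reactant end of the path; unless something else is named they are given in electronic energy, in the gas phase, at B3LYP-D3(BJ)/def2-SVP. The first thing to take is the dispersion term. At B3LYP-D3(BJ)/def2-SVP, in electronic energy, the D3(BJ) dispersion term moves the barrier, counted from the minimum at the reactant end of the path, by 0.3 kcal/mol, which counts as about the same. Next comes the other single point on those geometries. In electronic energy in the gas phase, the change from B3LYP-D3(BJ)/def2-SVP to ωB97M-V/def2-TZVP//B3LYP-D3(BJ)/def2-SVP raises the barrier, counted from the minimum at the reactant end of the path, by 4.9 kcal/mol.

Then come the barriers themselves, as the calculation gives them, in the same order of levels. With the saddle point and the minima on both sides kept as optimised at B3LYP-D3(BJ)/def2-SVP, the barrier in electronic energy above the minimum at the reactant end of the path in the gas phase comes to 44.7 kcal/mol at B3LYP-D3(BJ)/def2-SVP, 45.0 kcal/mol at B3LYP/def2-SVP and 49.7 kcal/mol at ωB97M-V/def2-TZVP.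

Last come the two ends of the path, the ring and the open chain, again level by level. The calculation has a reaction energy of 3.4 kcal/mol in electronic energy between the minima at the two ends of the path at B3LYP-D3(BJ)/def2-SVP in the gas phase. Beside it stands a reaction energy of 3.5 kcal/mol in electronic energy between the minima at the two ends of the path at B3LYP/def2-SVP//B3LYP-D3(BJ)/def2-SVP in the gas phase. The third figure is a reaction energy of 10.8 kcal/mol in electronic energy between the minima at the two ends of the path at ωB97M-V/def2-TZVP//B3LYP-D3(BJ)/def2-SVP in the gas phase.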